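What does it cost to put a carboxylate oxygen onto the methylene carbon of the fluorobenzyl bromide?

The drawn reaction: `[O-:8][C:4](C1=NN(c2cccc(c2)Br)C(/C1=C\c1ccc(c(c1)OCc1ccc(F)cc1)OC)=O)=O.c1([CH2:7][Br:5])ccc(cc1)F>>c1(COc2c(OC)ccc(/C=C3\C(=O)N(c4cc(ccc4)Br)N=C3[C:4]([O:8][CH2:7]c3ccc(F)cc3)=O)c2)ccc(F)cc1.[Br-:5]`

What happens here is an SN2 attack on an alkyl halide by a carboxylate.

Reading the structures: O8-C7 forms and C7-Br5 breaks, one bond each. Br5 appears in the products as bromide. C7 is the methylene carbon, and it carries Br5 and a benzene ring with fluorine para to it. The substrate holds a five-membered ring with two adjacent nitrogens, a ring carbonyl and an exocyclic carbon-carbon double bond. The carboxylate group hangs on the ring carbon that is double-bonded to nitrogen. C4 is the carboxylate carbon, and O8 is its negatively charged oxygen. The substrate also carries a fluorobenzyl ether group of its own, on the far benzene ring, so the product holds that same fluorobenzyl unit twice, once as ether and once as ester.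

Open questions for the geometry: how long are the two reacting bonds at the transition state, and how close to a straight line are O8, C7 and Br5? For comparison, the two sides give C7-Br5 measuring 1.98 Å at the start of the path and an O8-C7 distance of 1.46 Å in the path's last minimum. The optimised saddle point has 2.04 Å for O8-C7 and 2.47 Å for C7-Br5 at the transition state. The angle there is given by O8-C7-Br5 at 168° at the saddle point.

Next, how far has each bond changed? A note on terms: bond orders (Wiberg) and charges come from GFN2-xTB. The transition state shows an O8-C7 bond order of 0.30 in the transition state and a C7-Br5 bond order of 0.50. And what about C4-O8, the bond that ties the reacting oxygen to its own carbon? The computed structure has a C4-O8 bond order of 1.38.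

Which partner gives electrons? In the calculation, the substrate has given up charge at the saddle point, and the fluorobenzyl bromide has taken up charge at the transition state.

Now the energy.

Both geometries and energies were taken from OrbMol v2 (a neural network potential).

For the numbers here, values are gas-phase free energy (298 K and 1 atm, Grimme's treatment of low modes), counted from the two partners' complex, except where stated.

What, then, does the step cost? The calculation comes to a barrier of 15.8 kcal/mol. The path started from one initial conformer. The potential mimics ωB97M-V with def2-TZVPD.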